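`O=[S@@:2]1[O:1][CH2:8][CH:9]=[CH:6][C@@H:3]1c1ccc(C(F)(F)F)cc1`

The bonds change in a ring of six atoms, S2, O1, C8, C9, C6 and C3, and the whole change is drawn in `O=[S@@:2]1[O:1][CH2:8][CH:9]=[CH:6][C@@H:3]1c1ccc(C(F)(F)F)cc1>>O=[S:2]=[O:1].FC(F)(F)c1ccc(/[CH:3]=[CH:6]\[CH:9]=[CH2:8])cc1`. S2 also carries a second oxygen, doubly bonded outside the ring. C3 carries a phenyl ring with a trifluoromethyl group opposite the point of attachment. Reading left to right, two bonds break, C3-S2 and C8-O1. C3-C6 rises to a double bond, and so does C9-C8, while C6-C9 drops to a single bond. O1-S2 rises to a double bond, and the sulfur leaves with both its oxygens. As drawn, from left to right, this step is a retro-hetero-Diels-Alder loss of sulfur dioxide from a sultine to a diene.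

Anyone planning a reaction asks for one number for the barrier, yet a single saddle point offers several. How high is it? Which energy is meant: bare electronic energy, enthalpy or free energy? From which point does the count start?

Unless something else is named, an energy here is an electronic energy at ωB97M-V/def2-TZVP on geometries from B3LYP-D3(BJ)/def2-SVP in the gas phase, and a barrier is counted from the reactant at its lowest located minimum. On that basis, the saddle point has a barrier of 31.7 kcal/mol in electronic energy above the reactant at its lowest located minimum at ωB97M-V/def2-TZVP//B3LYP-D3(BJ)/def2-SVP in the gas phase.

Now the terms can go on one at a time. Zero-point energy is the vibrational energy that a molecule retains at absolute zero. With that term included, the calculation arrives at a barrier of 30.0 kcal/mol in electronic energy with zero-point energy above the reactant at its lowest located minimum at ωB97M-V/def2-TZVP//B3LYP-D3(BJ)/def2-SVP in the gas phase. Going from electronic energy to electronic energy with zero-point energy at B3LYP-D3(BJ)/def2-SVP in the gas phase lowers the barrier, counted from the reactant at its lowest located minimum, by 1.7 kcal/mol.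

Enthalpy is the next kind of energy on the way. Here the saddle point has a barrier of 30.2 kcal/mol in enthalpy above the reactant at its lowest located minimum at ωB97M-V/def2-TZVP//B3LYP-D3(BJ)/def2-SVP in the gas phase. Free energy is the kind most chemists reach for, and it comes out as a barrier of 29.9 kcal/mol in free energy (harmonic, 1 atm) above the reactant at its lowest located minimum at ωB97M-V/def2-TZVP//B3LYP-D3(BJ)/def2-SVP in the gas phase. A different treatment of the low modes gives a barrier of 29.8 kcal/mol in free energy (low modes after Grimme, 1 atm) above the reactant at its lowest located minimum at ωB97M-V/def2-TZVP//B3LYP-D3(BJ)/def2-SVP in the gas phase.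

The standard state is the last choice to make. Taken with the harmonic treatment, the new standard state gives a barrier of 29.9 kcal/mol in free energy (harmonic, 1 M) above the reactant at its lowest located minimum at ωB97M-V/def2-TZVP//B3LYP-D3(BJ)/def2-SVP in the gas phase. The same choice with the Grimme treatment gives a barrier of 29.8 kcal/mol in free energy (low modes after Grimme, 1 M) above the reactant at its lowest located minimum at ωB97M-V/def2-TZVP//B3LYP-D3(BJ)/def2-SVP in the gas phase.

What about the start of the count? Only one molecule goes in on the left of the reaction. The minimum at the reactant end of the path is a starting point of its own, and from there the calculation has a barrier of 31.7 kcal/mol in electronic energy above the minimum at the reactant end of the path at ωB97M-V/def2-TZVP//B3LYP-D3(BJ)/def2-SVP in the gas phase.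

Where does the step lead? The step has a 7.7 kcal/mol reaction energy in electronic energy between the minima at the two ends of the path at ωB97M-V/def2-TZVP//B3LYP-D3(BJ)/def2-SVP in the gas phase. The geometry method gives a 9.7 kcal/mol reaction energy in electronic energy between the minima at the two ends of the path at B3LYP-D3(BJ)/def2-SVP in the gas phase.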